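Student: Can you walk me through this reaction, from the structures to the ring that closes?

Tutor: Gladly, and we will take it slowly. Here is the step as drawn, with the reacting atoms labelled: `O=C(C(F)(F)F)/[CH:7]=[S+:8]/[O-:6].COC(=O)CC[C:2]#[CH:4]>>COC(=O)CC[C:2]1=[CH:4][C@@H:7](C(=O)C(F)(F)F)[S:8][O:6]1`. Start with the left-hand partner. C7 carries one hydrogen and a carbonyl group, and that carbonyl carbon in turn bears a trifluoromethyl group. C7 is drawn double-bonded to S8, and S8 is joined to O6; the drawing puts a positive charge on S8 and a negative charge on O6. Now the right-hand partner. C4 is the end carbon of the alkyne and carries its one hydrogen. C2 is the inner alkyne carbon, and from it a chain of two methylene groups runs to a methyl ester group.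

As drawn, from left to right, this step is a 1,3-dipolar cycloaddition of a sulfine (a thiocarbonyl oxide) to an alkyne. This sulfine has two forms, and this step starts from the one with the larger group on carbon across from the oxygen; its barrier and reaction energy count from that form alone.

Now compare the two sides of the drawing. Two bonds form: C7-C4 and O6-C2. That closes a ring of five atoms, running C2, C4, C7, S8, O6. C7-S8 drops to a single bond, and C4-C2 goes from a triple bond to a double bond. The carbonyl group with its trifluoromethyl group stays on C7 and the ester chain stays on C2, so both end up as substituents on the new ring.

That much the drawing tells us. The rest we take from the calculation, walking the path from the reactant end to the product end. Two conventions come with it. Unless the sentence names something else, read every energy as electronic energy at B3LYP-D3(BJ)/def2-SVP in the gas phase and every barrier as measured from the complex of the two partners. By bond order is meant the Wiberg bond order in the IAO basis.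

Keep your eye on C7-C4 and O6-C2: the point at 26% of the stretch of the path in which the bonds change has an electronic energy at B3LYP-D3(BJ)/def2-SVP in the gas phase of 17.0 kcal/mol above the complex of the two partners, with 2.28 Å for C7-C4 (bond order 0.22), 2.33 Å for O6-C2 (0.17).

Where does the transition state lie? The transition state lies at 37% of the stretch of the path in which the bonds change. How far have the two forming bonds come at that spot? The two forming bonds have made 31% of their change in bond order at the transition state, on average: by that measure (under 40% early, over 60% late) it is early; where it lies on the way, in per cent of the stretch, is another measure. And how high is it? The calculation gives the step a barrier of 18.6 kcal/mol at B3LYP-D3(BJ)/def2-SVP in the gas phase, in electronic energy, above the complex of the two partners. Beside it stands a barrier of 26.4 kcal/mol at ωB97M-V/def2-TZVP//B3LYP-D3(BJ)/def2-SVP in the gas phase, in electronic energy, above the complex of the two partners. The path runs in one stage.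

Now cross the top of the climb. Return to C7-C4 and O6-C2: the point at 76% of the stretch of the path in which the bonds change has an electronic energy at B3LYP-D3(BJ)/def2-SVP in the gas phase of 13.0 kcal/mol below the complex of the two partners, with 1.68 Å for C7-C4 (bond order 0.90), 1.76 Å for O6-C2 (0.77).

The path goes on beyond the point at 76% of that stretch: the energy there is still 42.6 kcal/mol above the minimum at the product end of the path. The step has a reaction energy of -55.6 kcal/mol at B3LYP-D3(BJ)/def2-SVP in the gas phase, in electronic energy, between the minima at the two ends of the path. Oxidised sulfur needs a larger basis than def2-SVP. With the geometries unchanged, a better level, ωB97M-V/def2-TZVP, gives this step a reaction energy of -48.7 kcal/mol.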